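How far along its path does the saddle point of this step lie, and does that place go with the other steps of its class?

Let us take it slowly and start at the reactant end of the path, before any bond has started to change. The reaction as drawn is `c1coc([C:1]([S:4][CH2:5][CH:6]=[CH2:9])=[CH2:7])c1>>c1coc([C:1](=[S:4])[CH2:7][CH2:9][CH:6]=[CH2:5])c1`. As drawn, from left to right, this step is a Claisen-type [3,3]-sigmatropic rearrangement of an allyl vinyl or allyl aryl ether, sulfide or amine.

Read the left side atom by atom. S4 is a sulfide sulfur with two carbon neighbours, C1 and C5. On one side of it stands a vinyl unit: C1 carries a double bond to C7, and C7 is a methylene end with two hydrogens. On the other side stands an allyl group: C5 is a methylene carbon bonded to S4, C6 is a carbon with one hydrogen, and C6 carries a double bond to C9, another methylene end. So the chain runs C7, C1, S4, C5, C6, C9, and its two ends, C7 and C9, are not yet joined.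

What else sits on these six atoms? One group: a furan ring on C1. That ring has five atoms, four carbons and one oxygen, and it is joined to C1 through the ring carbon next to its oxygen. C1 therefore carries no hydrogen. C5, C6, C7 and C9 carry hydrogens and nothing else, and S4 carries nothing beyond its two carbon neighbours.

Now walk across to the right side. Which bonds must change? One bond forms, C7-C9, and one breaks, S4-C5. Four others change order: C1-S4 rises to a double bond, C5-C6 rises to a double bond, C7-C1 drops to a single bond and C6-C9 drops to a single bond.

What comes out is an open chain. C1 holds a double bond to S4 and keeps the furan ring, and from C1 the chain runs through C7 and C9 to C6, which is doubly bonded to C5. The sulfur has one carbon neighbour left, C1, and C5 has become the methylene end of the chain.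

Between the two ends lies the saddle point, where the reacting atoms form a ring of six atoms in the order C1, S4, C5, C6, C9, C7, and the shape of that ring is a boat. How far have C7-C9 and S4-C5 come there?

How far a bond has come means the share that it has made of its change in Wiberg bond order between the path's two ends; energies are electronic, at B3LYP-D3(BJ)/def2-SVP, in the gas phase, counted from the minimum at the reactant end of the path. The step has a barrier of 20.4 kcal/mol and a reaction energy of -9.4 kcal/mol. The saddle point in numbers: C7-C9 2.21 Å (bond order 0.38) and S4-C5 2.39 Å (bond order 0.44). There the two forming and breaking bonds have come 47% of their way on the mean; in its class, 2,117 steps computed alike, the median is 44% and eight of ten lie between 37% and 54%: this step lies inside that span. Of these steps the half with a reaction energy of -16.3 kcal/mol or under has its saddle points at a median of 41%, the other half at 46%: in this class the bonds have come less far at the saddle points of the more downhill steps; this step is of the less downhill half. Beside two other classes computed alike, from the most downhill on, each with its median reaction energy and the median of how far the bonds have come at its saddle points: a 1,3-dipolar cycloaddition of an azomethine imine to an alkyne, 57 steps: -58.7 kcal/mol, 24%; this step's class, 2,117 steps: -16.3 kcal/mol, 44%; a retro-Diels-Alder loss of an alkyne from a 7-oxanorbornadiene to a furan, 90 steps: +11.2 kcal/mol, 60%. Eight of ten or more of the steps of this step's class keep within 10 points of its median; allow for as much on a next step of the class; less far the more downhill that next step is. This step's barrier is better taken from ωB97M-V/def2-TZVP, which on the same geometries gives 28.4 kcal/mol.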